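Let us start with what the forecaster has on the board and what it lacks. It has the two drawn structures, `C=[C:3]=[N+:5]([C-:1]=C)[CH2:8]O` going to `C=[C:3]([N:5]=[C:1]=C)[CH2:8]O`, and the list of bonds that change. It has no geometry, no energy and no bond order from any calculation. We read the drawing ourselves before anything else. N5 carries the formal positive charge and C1 the formal negative one. N5 is bonded to C3, to C1 and to the hydroxymethyl carbon C8. In the product C8 sits on C3, and both formal charges are gone. The C8-C3 bond forms and the C8-N5 bond breaks. C3, N5 and C8 make up a ring of three atoms at the saddle point, and C1 stands outside that ring.

Now the forecast. The forecaster pictured C8 sliding across from N5 to C3 while staying roughly equidistant from both ends. It reasoned that a saturated carbon should be a reluctant migrating group. It thought the bond from C8 to the cationic nitrogen would be strong and polar, so the climb should exceed that of a hydride shift. The forecaster argued that the loss of the formal charges would pull the barrier back down. For the geometry, the forecaster expected the breaking bond to be stretched but not yet severed. It expected the new bond to be somewhat longer, since it thought that a carbon-carbon bond should be longer than a carbon-nitrogen bond and that the new bond would trail slightly. The forecaster concluded that the three-centre symmetry and the height of the climb should place the saddle point in the middle of the path.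

We turn to the optimised structures, and we take the geometry before the energy. At the start, the migrating carbon is held with a C8-N5 distance of 1.50 Å at the reactant end of the path. At the saddle point the calculation finds a C8-N5 distance of 2.19 Å at the transition state. On that stretch, the forecast of 1.98 Å for C8-N5 came out 0.21 Å too short. The other side of the triangle is the new contact, and there we have a C8-C3 distance of 2.43 Å. The forecast of 2.15 Å for C8-C3 came out 0.28 Å too short. For reference, the finished bond shows a C8-C3 distance of 1.52 Å at the product end of the path.

How far has each bond come? A word on definitions: by bond order is meant the Wiberg bond order in the IAO basis, by charge the IAO charge, at B3LYP-D3(BJ)/def2-SVP. The computed structure carries a C8-N5 bond order of 0.26 at the transition state and a C8-C3 bond order of 0.21. In terms of progress, C8-N5 has made 72% of its change in bond order, while C8-C3 has made 20% of its change in bond order. Averaging over the pair, the two forming and breaking bonds have made 46% of their change in bond order on average. As to where the saddle point lies on the path, the blind forecast that the transition state would be central holds: this is a central transition state.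

What remains is the height of the climb. Our convention: energies are given in electronic energy at ωB97M-V/def2-TZVP//B3LYP-D3(BJ)/def2-SVP in the gas phase, unless something else is named, and a barrier is counted from the minimum at the reactant end of the path. For the shift of C8 the result is a 41.2 kcal/mol barrier in electronic energy above the minimum at the reactant end of the path at ωB97M-V/def2-TZVP//B3LYP-D3(BJ)/def2-SVP in the gas phase. Against that number, the blind forecast of 30.0 kcal/mol for the barrier in electronic energy above the minimum at the reactant end of the path at ωB97M-V/def2-TZVP//B3LYP-D3(BJ)/def2-SVP in the gas phase came out 11.2 kcal/mol too low.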